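`C[N-:3][N+:7]#[C:6]c1ccc(F)cc1.COC[C:5]#[CH:9]>>COC[c:5]1[c:6](-c2ccc(F)cc2)[n:7][n:3](C)[cH:9]1`

`C[N-:3][N+:7]#[C:6]c1ccc(F)cc1.CCO[C:5]#[CH:9]>>CCO[c:5]1[c:6](-c2ccc(F)cc2)[n:7][n:3](C)[cH:9]1`

Taken from left to right as drawn, the one reaction is a 1,3-dipolar cycloaddition of a nitrile imine to an alkyne and so is the other.

Same in both the methoxymethyl member and the ethoxy member: the left-hand side holds one nitrile imine, a chain of C6, N7 and N3. C6 carries the fluorophenyl group and N3 a methyl group. N3 has the formal negative charge and N7 the formal positive one, and C6-N7 is drawn as a triple bond. Beside it stands a terminal alkyne, with C5 and C9 joined by a triple bond and one hydrogen on C9. The right-hand side of each reaction is a single uncharged molecule with a five-membered ring of C5, C6, N7, N3 and C9. C6-C5 forms and N3-C9 forms, and these two new bonds close the ring. No bond breaks as drawn. C6-N7 and C5-C9, triple on the left-hand side, are ring bonds on the right-hand side.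

The one change between the members is the group on C5, an atom whose bonds change. In the methoxymethyl member, a methylene carbon stands directly on C5, and the ether oxygen is the next atom out. In the ethoxy member, the oxygen stands directly on C5 and carries the ethyl chain. On the left-hand side, the group is on the alkyne carbon with no hydrogen. On the right-hand side, it is on the ring carbon between C6 and C9.

A difference of 1.0 kcal/mol or less is too close to call; above that, the lower reaction energy is the more negative or less positive one; a reaction energy is, for both members, the difference between the separate, relaxed molecules of the two sides, left-hand side subtracted from right-hand side; neither the kind of energy nor the level changes: each number is an electronic reaction energy at B3LYP-D3(BJ)/def2-SVP; structures are not part of the comparison: reactants and products are the gas-phase ones in both media.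

Taken in the gas phase, the reaction energy is -115.1 kcal/mol in the methoxymethyl member's case and -116.6 kcal/mol in the ethoxy member's: a difference of 1.5 kcal/mol, and the ethoxy member lies lower.

The reaction energies in a conductor-like polarizable continuum model of acetonitrile are -113.9 kcal/mol (the methoxymethyl member) and -115.2 kcal/mol (the ethoxy member); the difference comes to 1.3 kcal/mol, and the lower value belongs to the ethoxy member.

The ethoxy member's reaction energy less the methoxymethyl member's equals the energy of an exchange on paper, in which the ethoxy member's reaction runs forwards and the methoxymethyl member's backwards.

Putting the conductor-like model of acetonitrile in place of the gas phase shifts the methoxymethyl member's reaction energy by +1.2 kcal/mol and the ethoxy member's by +1.4 kcal/mol; the difference reads -1.5 kcal/mol in the gas phase and -1.3 kcal/mol in the conductor-like model of acetonitrile and so changes by 0.2 kcal/mol.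

In this class, where 114 pairs of 136 reactions are counted, signs aside, the median is 1.3 kcal/mol for a reaction energy's shift and 0.6 kcal/mol for a difference's change, and 1.2 kcal/mol bounds the change in eight pairs out of ten; 87 pairs can be ranked in the gas phase, and in the conductor-like model of acetonitrile the ranking is unchanged in 80, reversed in none and lost, as too close, in 7; this pair is part of that count.

Looking ahead to the next pair of this class, take the difference in the conductor-like model of acetonitrile to be its value in the gas phase: within 1.2 kcal/mol of that value eight times out of ten; the lower member stays the lower in 80 of 87 pairs that can be ranked; the 0.6 kcal/mol of a difference compares with 1.3 kcal/mol for a reaction energy on its own: at least double; what is measured is the change of medium, not the error of the continuum model.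

The rule, applied to this pair, misses by 0.2 kcal/mol, within the 1.2 kcal/mol allowed; in the gas phase as in the conductor-like model of acetonitrile, the lower reaction energy belongs to the ethoxy member.

How often such an estimate holds was counted on some computed cases of the class; for further cases it may hold less often.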